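Student: Which bonds change in `COC(C[CH2:9][C:5](=O)[N:3]=[N+:1]=[N-:8])OC>>COC(C[CH2:9][N:3]=[C:5]=O)OC.[N:1]#[N:8]`, and how high is the climb?

Start with the bonds that the drawing forces on us. C9-N3 forms, C9-C5 breaks and N3-N1 breaks. In the same step, C5-N3 rises to a double bond, and N1 and N8 leave as `N#N`. So C9 has to move from C5 over to N3.

The step drawn here, read from left to right, is a Curtius rearrangement.

Now look at the atoms involved. C9 is a methylene carbon, joined to a second methylene that leads on to the carbon bearing two methoxy groups. C5 is the carbonyl carbon. N3 is the azide nitrogen attached to C5, N1 is the central azide nitrogen with a formal plus charge, and N8 is the terminal one with a formal minus charge.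

That leaves some open questions. Does the shift of C9 come as a separate event from the loss of the two nitrogens? Which of the three bonds has travelled furthest at the saddle point? Before we measure that, a word on terms: by bond order is meant the Wiberg bond order in the IAO basis, by charge the IAO charge, at B3LYP-D3(BJ)/def2-SVP.

On the first question, along the path the bonds change in one stage. The saddle point of that path has a single imaginary frequency of 532i cm-1, and its geometry shows lengths of 2.18 Å for C9-N3 and 1.59 Å for C9-C5 and 1.82 Å for N3-N1 at the transition state. Compare C9-C5 measuring 1.51 Å at the reactant end of the path and N3-N1 measuring 1.24 Å. Against these stands C9-N3 measuring 1.44 Å at the product end of the path.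

Now for the progress of each bond. N3-N1 stands at 68% of its change in bond order at the transition state. For the other two, C9-C5 stands at 21% of its change in bond order, and C9-N3 stands at 16% of its change in bond order. As for the sequence, along the path N3-N1 changes before C9-N3, and along the path N3-N1 changes before C9-C5. What motion carries the system across the saddle point? Of the stretching of the three forming and breaking bonds in the imaginary mode, N3-N1 makes up 74%.

What happens to the charge on N1, the atom that departs with N8? The calculation has N1 with a charge of 0.36 e at the reactant end of the path and N1 with a charge of 0.14 e at the transition state.

Where between reactant and product does the saddle point lie? The three forming and breaking bonds have made 35% of their change in bond order on average, and this is an early transition state.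

Now to your second question, the height. For the energies, barriers are counted from the minimum at the reactant end of the path; unless something else is named they are given in electronic energy, in the gas phase, at ωB97M-V/def2-TZVP//B3LYP-D3(BJ)/def2-SVP. The climb comes out as a barrier in electronic energy above the minimum at the reactant end of the path at ωB97M-V/def2-TZVP//B3LYP-D3(BJ)/def2-SVP in the gas phase that comes to 27.5 kcal/mol. The step ends with a -53.0 kcal/mol reaction energy in electronic energy between the minima at the two ends of the path at ωB97M-V/def2-TZVP//B3LYP-D3(BJ)/def2-SVP in the gas phase.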